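What do the atoms of this step do, from one side of the drawing to the other?

Start with the groups at the reacting atoms, as drawn: `C[C:3]([N+](=O)[O-])=[CH2:7].FC(F)(F)[C:9](=[O:1])[O:2][OH:4]>>C[C@:3]1([N+](=O)[O-])[CH2:7][O:4]1.FC(F)(F)[C:9]([OH:1])=[O:2]`. The step drawn here, read from left to right, is an epoxidation of an alkene by a peracid (the Prilezhaev reaction).

On the left, the alkene carbon C3 carries a methyl group and a nitro group, and the other end of the double bond, C7, is a methylene end. Beside this alkene stands trifluoroperacetic acid: C9 carries a trifluoromethyl group, a double bond to O1 and a single bond to O2, and the peroxide chain runs on from O2 to O4, which bears H4. On the right stand two molecules. One is an epoxide, a three-membered ring of C3, C7 and O4, with C3 drawn as a stereocentre. The other is trifluoroacetic acid. The new bonds are C7-O4, C3-O4 and H4-O1. The bonds O4-O2 and O4-H4 are gone. O4 passes from O2 to the two alkene carbons, and H4 passes from O4 to O1. C7-C3 drops to a single bond, C9-O1 drops to a single bond, and O2-C9 rises to a double bond.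

The energies are electronic, in the gas phase; by reaction energy is meant the difference between the separate, relaxed molecules of the two sides; both levels are run on one set of geometries, from B3LYP-D3(BJ)/def2-SVP. The reaction energy of this step is -50.7 kcal/mol at B3LYP-D3(BJ)/def2-SVP, -52.8 kcal/mol at ωB97M-V/def2-TZVP; that is a shift of -2.1 kcal/mol. Among the 503 steps counted for this class, the shift has a median of -2.0 kcal/mol, eight of ten from -2.8 kcal/mol to -1.4 kcal/mol; this step is among those counted and lies inside that span. On a further step of the class, the class's rule gives its reaction energy at ωB97M-V/def2-TZVP as the one at B3LYP-D3(BJ)/def2-SVP less 2.0 kcal/mol, allowing 0.8 kcal/mol, as far as that span reaches from the median; such a margin covers the move from one level to the other and says nothing of the error left at the second. For this step the rule yields -50.7 kcal/mol less 2.0 kcal/mol, that is -52.7 kcal/mol; the calculation at ωB97M-V/def2-TZVP has -52.8 kcal/mol; the difference, 0.1 kcal/mol, is inside the margin.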